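Start with the two molecules as drawn. In `C[CH:7]=O` the carbonyl carbon C7 carries a methyl group, the carbonyl oxygen and the hydrogen H7. In `N/[N:2]=[CH:8]\N` the carbon C8 is double-bonded to N2; C8 also carries an amino group and one hydrogen, and N2 carries an amino group of its own. The product is `C[C:7](=O)[C@@H:8](N)[NH:2]N`, an acetyl group attached to a carbon that also holds an amino group and a hydrazine unit.

Comparing the two sides shows which bonds are involved. C7-H7 breaks, so the aldehyde gives up its hydrogen. C7-C8 forms and H7-N2 forms, so the acyl carbon and its former hydrogen end up on the two ends of the old double bond, and C8-N2 drops to a single bond. All of this is drawn as one step. At the saddle point the reacting atoms C7, C8, N2 and H7 form a ring of four atoms.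

The saddle point and the minima on both sides were optimised at B3LYP-D3(BJ)/def2-SVP; every other level named below is a single point on those structures. What does it cost to bring the two molecules to this saddle point, and how does that number differ when another level evaluates it? How does the dispersion term enter the count?

A word on conventions comes before any number: energies are given in electronic energy at B3LYP-D3(BJ)/def2-SVP in the gas phase, unless something else is named, and a barrier is counted from the separated molecules. For the climb itself, with the saddle point and the minima on both sides kept as optimised at B3LYP-D3(BJ)/def2-SVP, the barrier in electronic energy above the separated molecules in the gas phase comes to 44.7 kcal/mol at B3LYP-D3(BJ)/def2-SVP, 49.8 kcal/mol at B3LYP/def2-SVP, 54.7 kcal/mol at M06-2X/def2-TZVP and 53.6 kcal/mol at ωB97M-V/def2-TZVP.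

One of these levels differs from the geometry's own only in the dispersion term, and at B3LYP-D3(BJ)/def2-SVP, in electronic energy, the D3(BJ) dispersion term lowers the barrier, counted from the separated molecules, by 5.0 kcal/mol.

Next come the two levels with the triple-zeta basis set, each set against the geometry's own level. As for the first of them, going from B3LYP-D3(BJ)/def2-SVP to M06-2X/def2-TZVP//B3LYP-D3(BJ)/def2-SVP, in electronic energy in the gas phase, raises the barrier, counted from the separated molecules, by 10.0 kcal/mol. As for the second, going from B3LYP-D3(BJ)/def2-SVP to ωB97M-V/def2-TZVP//B3LYP-D3(BJ)/def2-SVP, in electronic energy in the gas phase, raises the barrier, counted from the separated molecules, by 8.9 kcal/mol.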